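Which groups sit on the reacting atoms? In `C=C/[CH:3]=[N+:7](/C)[CH2-:4]`, the dipole of the vinyl member, C3 bears the vinyl group, C4 is a methylene end, and N7 between them bears a methyl group. Its partner in all four members is `N#CC[CH:8]=[CH2:6]`, where C6 is a methylene end and C8 bears the cyanomethyl group.

Which bonds change? As drawn in `C=C/[CH:3]=[N+:7](/C)[CH2-:4].N#CC[CH:8]=[CH2:6]>>C=C[C@@H:3]1[N:7](C)[CH2:4][C@@H:8](CC#N)[CH2:6]1`, C3-C6 forms and C4-C8 forms, and a ring of five atoms closes through N7. The same two bonds form in every member.

What differs from member to member? Only the group on C3, right on a reacting atom. The dipole `[CH2-:4]/[N+:7](C)=[CH:3]\[C:10](C)=[O:9]` has an acetyl group there, `[CH2-:4]/[N+:7](C)=[CH:3]\C` a methyl group and `[CH2:3]=[N+:7]([CH2-:4])C` a hydrogen. Two pairs can be drawn up. The vinyl and acetyl groups each bring a double bond that starts at the atom bonded to C3, and the methyl group and the hydrogen bring none.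

How should the barriers rank, going by the structures alone? The forecaster reasoned that the dipole with hydrogen on C3 would be the least stabilised and would sacrifice nothing on the way, so it should have the lowest barrier. The forecaster expected that a methyl group on C3 would stand in the way of the forming bond and put the barrier above that of hydrogen. A vinyl group would spread the charge of the dipole over an extra double bond, and breaking part of that spread should cost energy and place it above methyl. The forecaster judged that the acetyl group would pull negative character onto oxygen and stabilise the starting dipole the most, so its barrier should be the highest.

How high are the barriers, then? Unless something else is named, an energy here is an electronic energy at ωB97M-V/def2-TZVP on geometries from B3LYP-D3(BJ)/def2-SVP in the gas phase and a barrier is counted from the separated molecules. The blind forecast that the barriers would rise in the order the hydrogen member, the methyl member, the vinyl member and the acetyl member holds as far as the calculation tells them apart: in rising order of the barrier in electronic energy above the separated molecules at ωB97M-V/def2-TZVP//B3LYP-D3(BJ)/def2-SVP in the gas phase: the hydrogen member, -3.0 kcal/mol; the vinyl member, -0.4 kcal/mol, and the methyl member, -0.3 kcal/mol, about the same; the acetyl member, 4.4 kcal/mol. The spread amounts to a range of 7.4 kcal/mol between the lowest and the highest value of the barrier in electronic energy above the separated molecules at ωB97M-V/def2-TZVP//B3LYP-D3(BJ)/def2-SVP in the gas phase in the series.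

What does closing the ring yield in energy? In rising order of the reaction energy in electronic energy between the separate, relaxed molecules of the two sides at ωB97M-V/def2-TZVP//B3LYP-D3(BJ)/def2-SVP in the gas phase: the hydrogen member, -75.8 kcal/mol; the methyl member, -73.2 kcal/mol; the vinyl member, -69.8 kcal/mol; the acetyl member, -57.1 kcal/mol.

Does the reaction energy go along with the barrier here?

Among the four members, in every pair that differs in both, the lower barrier in electronic energy above the separated molecules at ωB97M-V/def2-TZVP//B3LYP-D3(BJ)/def2-SVP in the gas phase goes with the lower reaction energy between the separate, relaxed molecules of the two sides.

Next comes the geometry at the transition state. How far apart are C4 and C8 at that point? In rising order of the length of C4-C8 at the transition state: the acetyl member, 2.24 Å; the vinyl member, 2.33 Å; the hydrogen member, 2.51 Å, and the methyl member, 2.51 Å, about the same.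

Does the C4-C8 distance at the transition state go along with the barrier?

Among the four members, in every pair that differs in both, the lower barrier in electronic energy above the separated molecules at ωB97M-V/def2-TZVP//B3LYP-D3(BJ)/def2-SVP in the gas phase goes with the longer C4-C8 distance at the transition state; in one further pair the barrier differs though that distance does not.

Within each member, the two forming bonds can be set side by side. C3-C6 at the transition state of the acetyl member, 2.43 Å, is longer than C4-C8, 2.24 Å, and C3-C6 at the transition state of the vinyl member, 2.46 Å, is longer than C4-C8, 2.33 Å. C3-C6 at the transition state of the hydrogen member, 2.47 Å, is shorter than C4-C8, 2.51 Å, and C3-C6 at the transition state of the methyl member, 2.43 Å, is shorter than C4-C8, 2.51 Å.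

How far have those bonds come in electronic terms? By bond order is meant the Wiberg bond order in the IAO basis, at B3LYP-D3(BJ)/def2-SVP. The two forming bonds have made 21% of their change in bond order on average at the transition state of the hydrogen member, and the two forming bonds have made 24% of their change in bond order on average at the transition state of the methyl member. The two forming bonds have made 27% of their change in bond order on average at the transition state of the vinyl member, and the two forming bonds have made 33% of their change in bond order on average at the transition state of the acetyl member.

Does the share of change in bond order go along with the barrier?

Among the four members, in every pair that differs in both, the lower barrier in electronic energy above the separated molecules at ωB97M-V/def2-TZVP//B3LYP-D3(BJ)/def2-SVP in the gas phase goes with the smaller mean share of their change in bond order that the two forming bonds have made at the transition state; in one further pair the barrier differs though that share does not.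

The remaining question is how evenly the two forming bonds change. In rising order of the synchronicity at the transition state: the acetyl member, 0.86; the vinyl member, 0.92, and the methyl member, 0.96, and the hydrogen member, 0.97, about the same. At the transition state of the hydrogen member, C3-C6 and C4-C8 are about equally far along, and at the transition state of the methyl member, C3-C6 and C4-C8 are about equally far along. The transition state is early in all four members.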